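`CO[C:7](=O)[C@:9]1(C)[CH:5]=[CH:2][CH:6]=[C:1]1C(F)F>>CO[C:7](=O)[C@H:5]1[C:9](C)=[C:1](C(F)F)[CH:6]=[CH:2]1`

`CO[C:7](=O)[C@@:9]1(C)[CH:5]=[CH:2][CH:6]=[C:1]1OC(C)C>>CO[C:7](=O)[C@@H:5]1[C:9](C)=[C:1](OC(C)C)[CH:6]=[CH:2]1`

The two reactions shown share their class: either one, taken from left to right as drawn, is a [1,5]-sigmatropic shift of an acyl group around a cyclopentadiene ring.

The single change between the two structures is the substituent on C1: a difluoromethyl group in the difluoromethyl member, and in the isopropoxy member an isopropoxy group, bonded to C1 through its oxygen. On the left-hand side of each reaction stands a cyclopentadiene ring of five carbons, C9, C5, C2, C6 and C1, in which C9 carries a methyl group and the ester group, whose carbonyl carbon is C7. On the right-hand side stands an isomer with a ring of the same five carbons, in which C5 carries a hydrogen and the ester group. For both members, the right-hand side has the new bond C7-C5, and C7-C9 is lost. C9-C1 and C2-C6 rise to double bonds, while C5-C2 and C6-C1 drop to single bonds. The changed group stands on C1 on both sides. C1 is an end of C9-C1 and of C6-C1, and it is bonded to C9, the atom that loses C7. C5, the atom that gains C7, lies two ring bonds from C1.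

The four numbers rest on the structures optimised at B3LYP-D3(BJ)/def2-SVP, on which the harmonic frequencies are computed at the same level; both reaction energies are defined alike: the difference between the reactant and the product, each at its lowest located minimum, with the left-hand side subtracted; lower means further towards the negative; at 1.0 kcal/mol or less apart, two reaction energies are too close to call; what is compared throughout is the reaction energy at B3LYP-D3(BJ)/def2-SVP in the gas phase; the zero-point-corrected energy of a molecule is its electronic energy together with what its harmonic vibrations hold at absolute zero.

The difluoromethyl member has a reaction energy of 0.9 kcal/mol in electronic energy, the isopropoxy member one of -0.2 kcal/mol, so that the isopropoxy member lies 1.1 kcal/mol lower.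

Taken in the zero-point-corrected energy, the reaction energy is 0.4 kcal/mol in the difluoromethyl member's case and -0.6 kcal/mol in the isopropoxy member's: too close to call, the difference being 1.0 kcal/mol.

The difference, the isopropoxy member's reaction energy less the difluoromethyl member's, is itself a reaction energy: that of a formal exchange, the isopropoxy member's reaction run forwards and the difluoromethyl member's run backwards.

On going from electronic energy to the zero-point-corrected energy the reaction energy of the difluoromethyl member shifts by -0.5 kcal/mol, the one of the isopropoxy member by -0.4 kcal/mol: the difference goes from -1.1 kcal/mol to -1.0 kcal/mol, a change of 0.1 kcal/mol.

Within the class (126 counted pairs from 121 reactions), a pair's difference changes by a median of 0.1 kcal/mol, against 0.2 kcal/mol for a reaction energy alone, both as sizes; in eight pairs out of ten the change is 0.2 kcal/mol or less; for the 60 pairs that can be ranked in electronic energy, the ranking in the zero-point-corrected energy is the same in 56, reversed in none and too close to call in 4; that count includes this pair.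

If a further pair from the class is to be judged, the difference in the zero-point-corrected energy can be put equal to the one in electronic energy, a rule that is off by 0.2 kcal/mol or less eight times out of ten; the lower member stays the lower in 56 of 60 pairs that can be ranked; single reaction energies are shifted at least twice as much, 0.2 kcal/mol against 0.1 kcal/mol in the median; the counts compare one setting with the other and give no verdict on the harmonic treatment.

Carried over unchanged, this pair's difference would be off by 0.1 kcal/mol, within the 0.2 kcal/mol allowed; in electronic energy the lower reaction energy belongs to the isopropoxy member; in the zero-point-corrected energy the call is too close.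

How often such an estimate holds was counted on some computed cases of the class; for further cases it may hold less often.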